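Which bonds have to be made and broken in `[CH2:3]=[S+:5][O-:6].C/[CH:7]=[CH:1]\c1ccncc1>>C[C@H:7]1[CH2:3][S:5][O:6][C@H:1]1c1ccncc1`, and what barrier does the calculation give for this step?

The bonds to be made are C3-C7 and O6-C1, and C3-S5 and C7-C1 drop to single bonds. As drawn, from left to right, this step is a 1,3-dipolar cycloaddition of a sulfine (a thiocarbonyl oxide) to an alkene.

The sulfine `[CH2:3]=[S+:5][O-:6]` is a chain of three heavy atoms. Its carbon end, C3, is a methylene end, with two hydrogens and a double bond to S5. S5 carries a formal positive charge and is joined by a single bond to O6. O6, the other end of the chain, carries a formal negative charge.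

The alkene `C/[CH:7]=[CH:1]\c1ccncc1` has its double bond between C7 and C1. C7 bears a methyl group and one hydrogen. C1 bears one hydrogen and a pyridine ring, joined through the ring carbon opposite the ring nitrogen. As drawn, the methyl group and the pyridine ring stand cis across the double bond.

The two molecules pair end to end: C3 meets C7, the carbon with the methyl group, and O6 meets C1, the carbon with the pyridine ring. S5 takes part in neither new bond. At the saddle point the reacting atoms C3, S5, O6, C1 and C7 form a ring of five atoms, and the transition state is exo.

The product `C[C@H:7]1[CH2:3][S:5][O:6][C@H:1]1c1ccncc1` holds a new five-membered ring in which sulfur and oxygen stand side by side. C1 now bears O6 beside its pyridine ring, C7 bears C3 beside its methyl group, and both are stereocentres. S5 and O6 carry no formal charge.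

Gas phase, electronic energies, barriers from the separated molecules; the geometries come from B3LYP-D3(BJ)/def2-SVP. This step's barrier reads 21.2 kcal/mol at M06-2X/def2-TZVP and 21.7 kcal/mol at ωB97M-V/def2-TZVP, a move by +0.5 kcal/mol. Eight of ten of the 423 steps of its class computed alike show a move between -0.3 kcal/mol and +0.8 kcal/mol, with a median of +0.3 kcal/mol: this step lies inside that span. The class's median move, +0.3 kcal/mol, is small: what counts on a next step of this class computed alike is the allowance: the barrier at M06-2X/def2-TZVP with the median added came within 0.6 kcal/mol of the barrier at ωB97M-V/def2-TZVP in eight of ten or more of these steps. On this step itself 21.2 kcal/mol with the median added gives 21.5 kcal/mol, 0.2 kcal/mol from the 21.7 kcal/mol at ωB97M-V/def2-TZVP: within that allowance.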